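Start with the drawing: `[CH3:7][OH:4].C[C:9](C)=[N:5]c1cccc(Cl)c1>>[CH2:7]=[O:4].C[CH:9](C)[NH:5]c1cccc(Cl)c1`. C9 carries two methyl groups and a double bond to N5, and N5 carries the aryl ring, here a 3-chlorophenyl group. The other member, `C[C:9](C)=[N:5]c1c(F)c(F)c(F)c(F)c1F`, has a pentafluorophenyl group on N5 in its place. Where does the change sit, then? On N5, an atom that takes up H4, and right next to C9, which takes up H7. The other molecule brings H7 on C7 and H4 on O4. Two bonds form, H7-C9 and H4-N5, and two break, H7-C7 and O4-H4; C7-O4 rises to a double bond and C9-N5 drops to a single bond.

What would you forecast from these structures alone? The forecaster reasoned that the transfer of H7 to C9 would carry the bulk of the barrier. The forecaster argued that five fluorines would pull density from the ring and from N5 and would make C9 a better hydride acceptor than a single meta chlorine could. N5 would become a weaker base toward H4, but the forecaster judged that penalty to be the smaller effect. The forecaster expected the pentafluorophenyl member to have the lower barrier, and it expected a definite gap between the two.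

What follows is electronic energy at ωB97M-V/def2-TZVP on geometries from B3LYP-D3(BJ)/def2-SVP in the gas phase wherever nothing else is named, with each barrier counted from the separated molecules. As for the order of the two members, the blind forecast that the pentafluorophenyl member would have the lower barrier does not hold: the barrier in electronic energy above the separated molecules at ωB97M-V/def2-TZVP//B3LYP-D3(BJ)/def2-SVP in the gas phase for the pentafluorophenyl member, 34.8 kcal/mol, is higher than that for the 3-chlorophenyl member, 30.8 kcal/mol. The blind forecast of 4.0 kcal/mol for the gap by which the pentafluorophenyl member would lie below the other, both barriers taken in electronic energy above the separated molecules at ωB97M-V/def2-TZVP//B3LYP-D3(BJ)/def2-SVP in the gas phase, came out 8.0 kcal/mol too large. The swap of the ring on N5 comes to this: the barrier in electronic energy above the separated molecules at ωB97M-V/def2-TZVP//B3LYP-D3(BJ)/def2-SVP in the gas phase of the 3-chlorophenyl member lies 4.0 kcal/mol below that of the pentafluorophenyl member.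

Now look inside the two transition states. The bond orders are of Wiberg's kind, in the IAO basis and the charges are IAO charges, at B3LYP-D3(BJ)/def2-SVP. Start at the changed atom: how do H4-N5 and O4-H4 stand? At the transition state of the 3-chlorophenyl member, O4-H4 and H4-N5 are about equally far along, and O4-H4 and H4-N5 are about equally far along at the transition state of the pentafluorophenyl member. And H7, on its way from C7 to C9? At the transition state of the 3-chlorophenyl member, H7-C7 and H7-C9 are about equally far along, and H7-C7 and H7-C9 are about equally far along at the transition state of the pentafluorophenyl member. How do the two transfers compare with each other? At the transition state of the 3-chlorophenyl member, H7-C9 is less advanced than H4-N5, and at the transition state of the pentafluorophenyl member, H7-C9 is less advanced than H4-N5.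

Now set the members side by side: the two members are about the same in the mean share of their change in bond order that the four forming and breaking bonds have made, the charge on H7, the charge on C7, the charge on H4, the charge on C9 and the charge on N5, all at the transition state. What about O4? The charge on O4 at the transition state of the pentafluorophenyl member, -0.51 e, is more positive than that at the transition state of the 3-chlorophenyl member, -0.54 e. How evenly do the bonds change? The synchronicity at the transition state of the 3-chlorophenyl member, 0.77, is smaller than that at the transition state of the pentafluorophenyl member, 0.83. And where on the path does each saddle point stand? The transition state is central in both members. Where does the step end? The reaction energy in electronic energy between the separate, relaxed molecules of the two sides at ωB97M-V/def2-TZVP//B3LYP-D3(BJ)/def2-SVP in the gas phase for the pentafluorophenyl member, 0.6 kcal/mol, and that for the 3-chlorophenyl member, -0.1 kcal/mol, are about the same. You can close by comparing one further pair of barriers: the barrier in electronic energy above the separated molecules at B3LYP-D3(BJ)/def2-SVP in the gas phase for the 3-chlorophenyl member, 19.2 kcal/mol, is lower than that for the pentafluorophenyl member, 23.5 kcal/mol.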